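`C[C:9](=[O:4])/[CH:2]=[CH:7]/C(F)(F)F.C1C[CH:5]=[CH:6]C1`

We start with the ring of six atoms at the saddle point, O4, C9, C2, C7, C5 and C6, in which the bonds change, and we write the reaction beside it: `C[C:9](=[O:4])/[CH:2]=[CH:7]/C(F)(F)F.C1C[CH:5]=[CH:6]C1>>C[C:9]1=[CH:2][C@@H:7](C(F)(F)F)[C@@H:5]2CCC[C@@H:6]2[O:4]1`. As drawn, from left to right, this step is a hetero-Diels-Alder reaction of a heterodiene with an alkene.

On the left, C9 carries a methyl group and a double bond to O4, while C7 carries the trifluoromethyl group. The second molecule is a five-membered ring with its double bond between C5 and C6. Reading across the arrow, two new bonds form, C7-C5 and O4-C6. C7-C2 drops to a single bond, C9-O4 drops to a single bond and C5-C6 drops to a single bond, while C2-C9 rises to a double bond. The transition state is exo: the ring that holds C5 and C6 points away from the diene's two inner carbons, C2 and C9.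

The saddle point and the minima on both sides are optimised at B3LYP-D3(BJ)/def2-SVP, and every other level here is a single point on those geometries. How high is the barrier at the geometry's own level? What do the other levels give on the same structures, and what reaction energy comes with each?

Energies are given in electronic energy at B3LYP-D3(BJ)/def2-SVP in the gas phase and a barrier is counted from the separated molecules, unless something else is named. For the geometry's own level, the calculation gives a barrier that comes to 14.4 kcal/mol above the separated molecules, in electronic energy at B3LYP-D3(BJ)/def2-SVP in the gas phase. Beside it stands a -37.2 kcal/mol reaction energy between the separate, relaxed molecules of the two sides, in electronic energy at B3LYP-D3(BJ)/def2-SVP in the gas phase.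

We begin with the name closest to it, B3LYP/def2-SVP. On those geometries we find a barrier that comes to 23.8 kcal/mol above the separated molecules, in electronic energy at B3LYP/def2-SVP//B3LYP-D3(BJ)/def2-SVP in the gas phase. With it goes a -28.1 kcal/mol reaction energy between the separate, relaxed molecules of the two sides, in electronic energy at B3LYP/def2-SVP//B3LYP-D3(BJ)/def2-SVP in the gas phase. Going from B3LYP-D3(BJ)/def2-SVP to B3LYP/def2-SVP//B3LYP-D3(BJ)/def2-SVP, in electronic energy in the gas phase, raises the barrier, counted from the separated molecules, by 9.4 kcal/mol.

Next we change only the basis set of the geometry's level, and B3LYP-D3(BJ)/6-31G(d) comes up. Here the same structures return a barrier that comes to 14.1 kcal/mol above the separated molecules, in electronic energy at B3LYP-D3(BJ)/6-31G(d)//B3LYP-D3(BJ)/def2-SVP in the gas phase. The reaction side of the ledger shows a -35.8 kcal/mol reaction energy between the separate, relaxed molecules of the two sides, in electronic energy at B3LYP-D3(BJ)/6-31G(d)//B3LYP-D3(BJ)/def2-SVP in the gas phase. Going from B3LYP-D3(BJ)/def2-SVP to B3LYP-D3(BJ)/6-31G(d)//B3LYP-D3(BJ)/def2-SVP, in electronic energy in the gas phase, moves the barrier, counted from the separated molecules, by 0.3 kcal/mol: the two values count as about the same.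

Another basis set comes next, in B3LYP-D3(BJ)/def2-TZVP. On the same geometries we now have a barrier that comes to 19.5 kcal/mol above the separated molecules, in electronic energy at B3LYP-D3(BJ)/def2-TZVP//B3LYP-D3(BJ)/def2-SVP in the gas phase. Alongside it we write a -28.7 kcal/mol reaction energy between the separate, relaxed molecules of the two sides, in electronic energy at B3LYP-D3(BJ)/def2-TZVP//B3LYP-D3(BJ)/def2-SVP in the gas phase. Going from B3LYP-D3(BJ)/def2-SVP to B3LYP-D3(BJ)/def2-TZVP//B3LYP-D3(BJ)/def2-SVP, in electronic energy in the gas phase, raises the barrier, counted from the separated molecules, by 5.1 kcal/mol.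

Two levels with other functionals remain, and we take them in turn. What does ωB97M-V/def2-TZVP give? The calculation arrives at a barrier that comes to 22.6 kcal/mol above the separated molecules, in electronic energy at ωB97M-V/def2-TZVP//B3LYP-D3(BJ)/def2-SVP in the gas phase. Its partner on the board is a -36.5 kcal/mol reaction energy between the separate, relaxed molecules of the two sides, in electronic energy at ωB97M-V/def2-TZVP//B3LYP-D3(BJ)/def2-SVP in the gas phase. Going from B3LYP-D3(BJ)/def2-SVP to ωB97M-V/def2-TZVP//B3LYP-D3(BJ)/def2-SVP, in electronic energy in the gas phase, raises the barrier, counted from the separated molecules, by 8.2 kcal/mol.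

And ωB97X-D/def2-TZVP? On the same structures we find a barrier that comes to 23.9 kcal/mol above the separated molecules, in electronic energy at ωB97X-D/def2-TZVP//B3LYP-D3(BJ)/def2-SVP in the gas phase. We write next to it a -34.8 kcal/mol reaction energy between the separate, relaxed molecules of the two sides, in electronic energy at ωB97X-D/def2-TZVP//B3LYP-D3(BJ)/def2-SVP in the gas phase. Going from B3LYP-D3(BJ)/def2-SVP to ωB97X-D/def2-TZVP//B3LYP-D3(BJ)/def2-SVP, in electronic energy in the gas phase, raises the barrier, counted from the separated molecules, by 9.5 kcal/mol.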